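I start with what the forecaster could see. It had the two drawn structures, `NOC(N)CO` and `NOCC(N)O`, the list of bonds that change, and the method. It had no energy, no distance and no bond order. I go through the same material.

I read the labelled reaction, `N[O:7][CH:9](N)[CH2:2][OH:4]>>N[O:7][CH2:2][CH:9](N)[OH:4]`. C9 carries an amino group and the aminooxy oxygen O7. C2 is the methylene carbon next to it and carries the hydroxyl oxygen O4. In the product the two oxygens have changed places. C9-O7 breaks. C2-O4 breaks. C9-O4 forms. C2-O7 forms. No hydrogen moves, and the link between C2 and C9 stays. The reacting atoms, two carbons and two oxygens, make a ring of four atoms at the transition state.

Now the forecast. The forecaster reasoned that both oxygens would have to bridge the two carbons in one step. It reasoned that such a four-centre exchange should have no favourable orbital route, so the cost should be very large. The forecaster thought that the amino group on C9 could steady positive character there once O7 is partly detached. It expected this help to leave the cost of stretching two carbon-oxygen bonds in place. The forecaster judged the two isomers to be of like type, so it expected the saddle point to sit midway. O7 should then stand equally distant from C2 and C9, with both contacts stretched alike.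

I turn to the geometry. I take O7 and its old partner. In the optimised reactant I find a C9-O7 distance of 1.43 Å at the reactant end of the path. The saddle point shows a C9-O7 distance of 2.37 Å at the transition state. On this length, the forecast of 1.95 Å for C9-O7 came out 0.42 Å too short. Next I take O7 and its new partner. The same structure has a C2-O7 distance of 1.97 Å. The forecast of 1.95 Å for C2-O7 came out 0.02 Å too short, which counts as a hit. The hydroxyl side completes the ring, with a C2-O4 distance of 1.81 Å and a C9-O4 distance of 2.03 Å.

How far has each bond come? One convention is needed: charges are IAO charges and bond orders are Wiberg bond orders in the IAO basis, at B3LYP-D3(BJ)/def2-SVP. For the breaking pair, C9-O7 has covered 90% of the way to its product bond order at the transition state, and C2-O4 has covered 53% of the way to its product bond order. For the forming pair, C2-O7 has covered 35% of the way to its product bond order, and C9-O4 has covered 28% of the way to its product bond order. Over the whole ring, the four forming and breaking bonds have made 52% of their change in bond order on average. As to where the saddle point lies, the blind forecast that the transition state would be central holds: the saddle point is central.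

What moves at the top? The structure has a single imaginary frequency of 718i cm-1. In that motion C2-O7 makes up 45% of the stretching of the four forming and breaking bonds in the imaginary mode, and C2-O4 makes up 43% of the stretching of the four forming and breaking bonds in the imaginary mode.

The height remains. The convention for energies comes in here: barriers are counted from the minimum at the reactant end of the path; unless something else is named they are given in electronic energy, in the gas phase, at M06-2X/def2-TZVP//B3LYP-D3(BJ)/def2-SVP. The two ends of the path are joined by a reaction energy in electronic energy between the minima at the two ends of the path at M06-2X/def2-TZVP//B3LYP-D3(BJ)/def2-SVP in the gas phase that comes to 2.5 kcal/mol. The climb out of the reactant comes out as a barrier of 80.5 kcal/mol in electronic energy above the minimum at the reactant end of the path at M06-2X/def2-TZVP//B3LYP-D3(BJ)/def2-SVP in the gas phase. Against that number, the blind forecast of 70.0 kcal/mol for the barrier in electronic energy above the minimum at the reactant end of the path at M06-2X/def2-TZVP//B3LYP-D3(BJ)/def2-SVP in the gas phase came out 10.5 kcal/mol too low.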